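Start with me at the reactant end of the path, where the two molecules stand as drawn. Here is the reaction, with labels on the reacting atoms: `C[C:4]([N+](=O)[O-])=[CH2:2].Fc1cc(F)cc([C:1](=[O:9])[O:10][OH:6])c1>>C[C@:4]1([N+](=O)[O-])[CH2:2][O:6]1.Fc1cc(F)cc([C:1]([OH:9])=[O:10])c1`. As drawn, from left to right, this step is an epoxidation of an alkene by a peracid (the Prilezhaev reaction).

Read the left side carefully. In one molecule, C4 carries a methyl group and a nitro group and is joined by a double bond to the methylene carbon C2. In the other, C1 is attached to a benzene ring with two fluorine atoms; C1 has a double bond to O9 and a single bond to O10, O10 is bonded to O6, and O6 carries H6.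

Now read the right side. O6 is bonded to both C2 and C4, so a three-membered ring of C2, C4 and O6 closes. The former H6 stands on O9, so H6-O9 forms, while O6-H6 and O6-O10 break. You can count three bonds that form and two that break. Around them, C2-C4 drops to a single bond, C1-O9 drops to a single bond and O10-C1 rises to a double bond. You will want to know how high the path goes and how these changes are spaced along it.

Two conventions come in here. Energies are given in electronic energy at B3LYP-D3(BJ)/def2-SVP in the gas phase, unless something else is named, and a barrier is counted from the complex of the two partners. Also, the bond orders are of Wiberg's kind, in the IAO basis.

Watch O6. On the left it is bonded to H6 and O10, on the right to C2 and C4. At 4% of the stretch of the path in which the bonds change the electronic energy at B3LYP-D3(BJ)/def2-SVP in the gas phase is 10.8 kcal/mol above the complex of the two partners, with C2-O6 at 2.36 Å (bond order 0.05), C4-O6 at 2.60 Å (0.03), H6-O9 at 1.71 Å (0.11), O6-H6 at 1.00 Å (0.74), O6-O10 at 1.44 Å (0.94).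

Where does the transition state lie? The transition state lies at 41% of the stretch of the path in which the bonds change. How high is it? The calculation finds a barrier in electronic energy above the complex of the two partners at B3LYP-D3(BJ)/def2-SVP in the gas phase that comes to 25.1 kcal/mol. Beside it stands a barrier in electronic energy above the complex of the two partners at ωB97M-V/def2-TZVP//B3LYP-D3(BJ)/def2-SVP in the gas phase that comes to 33.3 kcal/mol. How far have the forming and breaking bonds come at that point? The several forming and breaking bonds have made 30% of their change in bond order at the transition state, on average: by that measure (under 40% early, over 60% late) it is early; where it lies on the way, in per cent of the stretch, is another measure. Which of the two new bonds at O6 has come further there? At the transition state, C2-O6 is further along than C4-O6.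

Do the bonds change together or one after the other? Along the path O6-O10 changes before O6-H6. Along the path the bonds change in one stage. And how do the new bond to C2 and the old bond to O10 move against each other? Along the path C2-O6 and O6-O10 change together.

Turn to H6, which is bonded to O6 on the left of the arrow and to O9 on the right. Along the path H6-O9 and O6-H6 change together.

Now go on and read O6-H6 against H6-O9. At 75% of the stretch of the path in which the bonds change the electronic energy at B3LYP-D3(BJ)/def2-SVP in the gas phase is 0.7 kcal/mol below the complex of the two partners, with C2-O6 at 1.46 Å (bond order 0.90), C4-O6 at 1.89 Å (0.63), H6-O9 at 1.14 Å (0.58), O6-H6 at 1.41 Å (0.28), O6-O10 at 2.17 Å (0.10).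

Note that at 75% of that stretch the path is not yet at its end: the energy there lies 52.1 kcal/mol above the minimum at the product end of the path. The step has a reaction energy of -52.8 kcal/mol in electronic energy between the minima at the two ends of the path at B3LYP-D3(BJ)/def2-SVP in the gas phase.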